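In `C1C[C:1](=[O+:2][O-:5])C1>>C1C[C:1]2(C1)[O:5][O:2]2` the bond to make is C1-O5, and C1-O2 drops to a single bond. The oxygen-oxygen bond is there on both sides, and so is the four-membered carbon ring. On the left, C1 is a ring carbon that carries O2, with a formal plus charge on O2 and a formal minus charge on the end atom O5. On the right, C1, O2 and O5 make a three-membered ring that shares C1 with the four-membered ring, and both formal charges are gone.

The step drawn here, read from left to right, is a closure of a carbonyl oxide to a dioxirane.

For anyone holding the open form, the practical matter is the height of the climb to the closed ring. The saddle point and the minima on both sides were optimised at B3LYP-D3(BJ)/def2-SVP, and each of the other levels is a single point on those same structures. How much does the barrier at this one saddle point shift from level to level? What does it come to at each? And what energy lies between the two ends of the step?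

To keep the bookkeeping straight, energies are given in electronic energy at B3LYP-D3(BJ)/def2-SVP in the gas phase, unless something else is named, and a barrier is counted from the reactant at its lowest located minimum.

I start with the level whose name stays closest to the one used for the geometry. Set against B3LYP-D3(BJ)/def2-SVP, B3LYP/6-31G(d)//B3LYP-D3(BJ)/def2-SVP lowers the barrier, counted from the reactant at its lowest located minimum, by 1.1 kcal/mol, both in electronic energy in the gas phase. Two levels with other functionals remain, and I take them in turn. Set against B3LYP-D3(BJ)/def2-SVP, PBE0-D3(BJ)/def2-TZVP//B3LYP-D3(BJ)/def2-SVP moves the barrier, counted from the reactant at its lowest located minimum, by 0.2 kcal/mol, which counts as about the same, both in electronic energy in the gas phase. The last one goes the same way through the bookkeeping: set against B3LYP-D3(BJ)/def2-SVP, ωB97X-D/def2-TZVP//B3LYP-D3(BJ)/def2-SVP moves the barrier, counted from the reactant at its lowest located minimum, by 0.4 kcal/mol, which counts as about the same, both in electronic energy in the gas phase.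

Now the barriers themselves, in the same order, beginning with the level of the geometry. Closing the ring from the open form takes a 19.6 kcal/mol barrier in electronic energy above the reactant at its lowest located minimum at B3LYP-D3(BJ)/def2-SVP in the gas phase. The next entry is an 18.5 kcal/mol barrier in electronic energy above the reactant at its lowest located minimum at B3LYP/6-31G(d)//B3LYP-D3(BJ)/def2-SVP in the gas phase. After that stands a 19.4 kcal/mol barrier in electronic energy above the reactant at its lowest located minimum at PBE0-D3(BJ)/def2-TZVP//B3LYP-D3(BJ)/def2-SVP in the gas phase. The last of the four is a 19.2 kcal/mol barrier in electronic energy above the reactant at its lowest located minimum at ωB97X-D/def2-TZVP//B3LYP-D3(BJ)/def2-SVP in the gas phase.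

That leaves the two ends of the step, the open form on the left and the closed ring on the right. Going from open to closed carries a reaction energy in electronic energy between the separate, relaxed molecules of the two sides at B3LYP-D3(BJ)/def2-SVP in the gas phase that comes to -21.7 kcal/mol. Next in the order comes a reaction energy in electronic energy between the separate, relaxed molecules of the two sides at B3LYP/6-31G(d)//B3LYP-D3(BJ)/def2-SVP in the gas phase that comes to -22.2 kcal/mol. Then there is a reaction energy in electronic energy between the separate, relaxed molecules of the two sides at PBE0-D3(BJ)/def2-TZVP//B3LYP-D3(BJ)/def2-SVP in the gas phase that comes to -23.3 kcal/mol. The list ends with a reaction energy in electronic energy between the separate, relaxed molecules of the two sides at ωB97X-D/def2-TZVP//B3LYP-D3(BJ)/def2-SVP in the gas phase that comes to -23.7 kcal/mol.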